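The groups around the reacting atoms can be read straight off the drawing: `COC(=O)[C:5]1=[CH:9][C@H:7]2[C@@H](Br)C[C@@H:2]1[O:8][C:4]2=O>>COC(=O)[C:5]1=[CH:2]C[C@H](Br)[CH:7]=[CH:9]1.O=[C:4]=[O:8]`. C5 carries the methyl ester and is double-bonded to C9. C9 is bonded to C7, which holds the lactone carbonyl carbon C4 and stands next to the carbon with the bromine. C2 carries the ring oxygen O8 and is also bonded to a methylene carbon. So the six-membered carbon ring is bridged by O8 and C4, a lactone spanning C2 and C7.

The step drawn here, read from left to right, is a retro-Diels-Alder loss of carbon dioxide from the bicyclic adduct of a 2-pyrone and an alkene.

On the drawing, C7-C4 and C2-O8 break, and C4 departs with O8 as carbon dioxide. C7-C9, C5-C2 and C4-O8 each rise to a double bond, and C9-C5 drops to a single bond. The bromine stays on its carbon and the ester stays on C5.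

From these structures alone the forecaster reasoned that the ester would conjugate with the new diene and trim the barrier a little. It thought the inductive pull of the bromine should loosen C7-C4 somewhat. The forecaster expected the release of the bridged framework to keep the barrier from climbing further. The forecaster argued that carbon dioxide, the opened framework and the gain in conjugation would push the step downhill in electronic energy. It reasoned that the lactone bonds being lost should pull the other way, and it still expected a step that runs downhill.

Energy comes next. Here the level is ωB97M-V/def2-TZVP//B3LYP-D3(BJ)/def2-SVP in the gas phase, energies are told in electronic energy and a barrier is measured from the reactant at its lowest located minimum, save where something else is named. For the saddle point of this step, on the geometries optimised at B3LYP-D3(BJ)/def2-SVP, the saddle point's and those of the minima on both sides, the barrier in electronic energy above the reactant at its lowest located minimum in the gas phase comes to 31.1 kcal/mol at B3LYP-D3(BJ)/def2-SVP, 30.6 kcal/mol at B3LYP/6-31G(d), 34.8 kcal/mol at PBE0-D3(BJ)/def2-TZVP and 37.7 kcal/mol at ωB97M-V/def2-TZVP. The blind forecast of 31.0 kcal/mol for the barrier in electronic energy above the reactant at its lowest located minimum at ωB97M-V/def2-TZVP//B3LYP-D3(BJ)/def2-SVP in the gas phase lies 6.7 kcal/mol under the calculated value.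

Two comparisons start from the level that supplied the geometries. From B3LYP-D3(BJ)/def2-SVP to B3LYP/6-31G(d)//B3LYP-D3(BJ)/def2-SVP the barrier, counted from the reactant at its lowest located minimum, moves by 0.5 kcal/mol: the two values count as about the same; both barriers are in electronic energy in the gas phase. From B3LYP-D3(BJ)/def2-SVP to PBE0-D3(BJ)/def2-TZVP//B3LYP-D3(BJ)/def2-SVP the barrier, counted from the reactant at its lowest located minimum, rises by 3.7 kcal/mol; both barriers are in electronic energy in the gas phase.

Solvent comes last, by four continuum treatments of the same saddle point. At B3LYP-D3(BJ)/def2-SVP, in electronic energy, a conductor-like polarizable continuum model of acetonitrile in place of the gas phase lowers the barrier, counted from the reactant at its lowest located minimum, by 1.1 kcal/mol. At B3LYP-D3(BJ)/def2-SVP, in electronic energy, the SMD (solvation model based on density) continuum model of acetonitrile in place of the gas phase moves the barrier, counted from the reactant at its lowest located minimum, by 0.9 kcal/mol: the two values count as about the same. The second solvent gets the same two treatments. At B3LYP-D3(BJ)/def2-SVP, in electronic energy, a conductor-like polarizable continuum model of toluene in place of the gas phase moves the barrier, counted from the reactant at its lowest located minimum, by 0.5 kcal/mol: the two values count as about the same. At B3LYP-D3(BJ)/def2-SVP, in electronic energy, the SMD (solvation model based on density) continuum model of toluene in place of the gas phase moves the barrier, counted from the reactant at its lowest located minimum, by 0.4 kcal/mol: the two values count as about the same.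

Where does the step lead? The path ends on a -7.8 kcal/mol reaction energy at ωB97M-V/def2-TZVP//B3LYP-D3(BJ)/def2-SVP in the gas phase, in electronic energy, between the minima at the two ends of the path. The same two ends also show a -11.8 kcal/mol reaction energy at B3LYP-D3(BJ)/def2-SVP in the gas phase, in electronic energy, between the minima at the two ends of the path. The separate molecules give a -4.2 kcal/mol reaction energy at ωB97M-V/def2-TZVP//B3LYP-D3(BJ)/def2-SVP in the gas phase, in electronic energy, between the separate, relaxed molecules of the two sides. The blind forecast of -14.0 kcal/mol for the reaction energy in electronic energy between the separate, relaxed molecules of the two sides at ωB97M-V/def2-TZVP//B3LYP-D3(BJ)/def2-SVP in the gas phase lies 9.8 kcal/mol under the calculated value.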